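`O=C1CC[N+:2](=[CH2:8])[N-:3]1.CC(C)(C)[C:7]#[CH:4]>>CC(C)(C)[C:7]1=[CH:4][CH2:8][N:2]2CCC(=O)[N:3]21`

`O=C1CC[N+:2](=[CH2:8])[N-:3]1.Fc1ccc([C:7]#[CH:4])cc1>>O=C1CC[N:2]2[CH2:8][CH:4]=[C:7](c3ccc(F)cc3)[N:3]12`

The pair shown is made of two reactions of a single class: each time, from left to right as drawn, a 1,3-dipolar cycloaddition of an azomethine imine to an alkyne.

Both members have the same azomethine imine on the left-hand side: a five-membered ring that holds a carbonyl group and two adjacent nitrogen atoms. In this molecule, N2 carries the positive formal charge and a double bond to the exocyclic methylene carbon C8, while N3, bonded to the carbonyl carbon, carries the negative formal charge. The other molecule on the left-hand side is a terminal alkyne, with C4 as its end carbon, bearing hydrogen, and C7 as its inner carbon. The right-hand side of each reaction is a single neutral molecule with two five-membered rings that share the bond between the two nitrogen atoms. Two bonds form in both reactions: C8-C4 and N3-C7. C8-N2 drops to a single bond, and C4-C7, a triple bond on the left-hand side, is a double bond on the right-hand side. The formal charges on N2 and N3 are gone. No two atoms bonded on the left-hand side are unbonded on the right-hand side. The one group that is changed is the substituent on C7: a tert-butyl group in the tert-butyl member, a 4-fluorophenyl group in the 4-fluorophenyl member. On each side it stands directly on C7, an atom whose bonds change, next to C4 on both sides and next to N3 on the right-hand side. The tert-butyl group is attached through its quaternary carbon. The 4-fluorophenyl group is attached through a ring carbon, and its fluorine atom is on the ring carbon para to that attachment.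

One definition serves both members: right-hand side less left-hand side, taken between the separate, relaxed molecules of the two sides; in the solvent model no structure is relaxed again: reactants and products stand as optimised in the gas phase; what is compared throughout is the electronic reaction energy at B3LYP-D3(BJ)/def2-SVP; reaction energies are ranked with their signs, the more negative being the lower, and not ranked at 1.0 kcal/mol or less apart.

The reaction energies in the gas phase are -62.5 kcal/mol (the tert-butyl member) and -60.0 kcal/mol (the 4-fluorophenyl member), so that the tert-butyl member lies 2.5 kcal/mol lower.

The tert-butyl member's reaction energy in a conductor-like polarizable continuum model of toluene amounts to -57.4 kcal/mol, the 4-fluorophenyl member's to -55.5 kcal/mol; the two differ by 1.9 kcal/mol, with the tert-butyl member the lower.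

The difference, the 4-fluorophenyl member's reaction energy less the tert-butyl member's, is itself a reaction energy: that of a formal exchange, the 4-fluorophenyl member's reaction run forwards and the tert-butyl member's run backwards.

As the medium changes, the tert-butyl member's reaction energy shifts by +5.1 kcal/mol, the 4-fluorophenyl member's by +4.5 kcal/mol: the difference goes from +2.5 kcal/mol to +1.9 kcal/mol, a change of 0.6 kcal/mol.

For 263 counted pairs from 257 reactions of the class, signs aside, the median is 3.1 kcal/mol for a reaction energy's shift and 0.3 kcal/mol for a difference's change, and 0.7 kcal/mol bounds the change in eight pairs out of ten; for the 197 pairs that can be ranked in the gas phase, the ranking in the conductor-like model of toluene is the same in 191, reversed in none and too close to call in 6; this pair was itself counted for the class.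

For a pair of the class that was not counted, the difference in the conductor-like model of toluene can be put equal to the one in the gas phase, a rule that is off by 0.7 kcal/mol or less eight times out of ten; in 191 of the 197 ranked pairs the lower member stays the same; single reaction energies are shifted at least twice as much, 3.1 kcal/mol against 0.3 kcal/mol in the median; the accuracy of the continuum model is not what these counts test.

This pair: a change of 0.6 kcal/mol in the difference, within the 0.7 kcal/mol that covers eight pairs in ten; and the tert-butyl member keeps the lower reaction energy from the gas phase to the conductor-like model of toluene.

How often such an estimate holds was counted on some computed cases of the class; for further cases it may hold less often.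

On the same geometries the more reliable ωB97M-V/def2-TZVP gives gas-phase reaction energies of -59.5 kcal/mol for the tert-butyl member and -58.1 kcal/mol for the 4-fluorophenyl member. In toluene, by the same solvent shifts as above, they become -54.4 kcal/mol for the tert-butyl member and -53.6 kcal/mol for the 4-fluorophenyl member, so there the two reaction energies are too close to rank.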